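`C=C/[CH:4]=[N+:6](/C)[CH2-:3].CO[C:8]#[CH:1]>>C=C[C@H:4]1[N:6](C)[CH2:3][C:8](OC)=[CH:1]1`

`C=C/[CH:4]=[N+:6](/C)[CH2-:3].C1CC1[C:8]#[CH:1]>>C=C[C@H:4]1[N:6](C)[CH2:3][C:8](C2CC2)=[CH:1]1`

The two reactions shown share their class: either one, taken from left to right as drawn, is a 1,3-dipolar cycloaddition of an azomethine ylide to an alkyne.

The single change between the two structures is the group on C8 of the alkyne: the methoxy member has a methoxy group there, joined through its oxygen, and the cyclopropyl member has a cyclopropyl group, joined through a ring carbon. On the left-hand side of each reaction stand two separate molecules. One is the azomethine ylide, with a vinyl group on C4, a methyl group and a formal plus charge on N6, and a formal minus charge on the methylene end C3. The other is the terminal alkyne, with its triple bond between C1 and C8 and a hydrogen on C1. On the right-hand side of each stands one molecule without formal charges, holding a five-membered ring of C4, N6, C3, C8 and C1. The right-hand side has two bonds that the left-hand side lacks: C4-C1 forms and C3-C8 forms. C4-N6 drops to a single bond, and C1-C8 is a double bond on the right-hand side. On the left-hand side the changed group sits on C8, an alkyne carbon; on the right-hand side it sits on C8 as a ring carbon, so on both sides it stands directly on an atom whose bonds change.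

In the solvent model no structure is relaxed again: reactants and products stand as optimised in the gas phase; neither the kind of energy nor the level changes: each number is an electronic reaction energy at B3LYP-D3(BJ)/def2-SVP; right-hand side less left-hand side, taken between the separate, relaxed molecules of the two sides: that is either member's reaction energy; reaction energies are ranked with their signs, the more negative being the lower, and not ranked at 1.0 kcal/mol or less apart.

In the gas phase the methoxy member shows a reaction energy of -87.5 kcal/mol, the cyclopropyl member one of -76.4 kcal/mol: the methoxy member is lower in reaction energy by 11.1 kcal/mol.

In a conductor-like polarizable continuum model of acetonitrile the reaction energy of the methoxy member is -82.8 kcal/mol and that of the cyclopropyl member -71.8 kcal/mol; the two differ by 11.0 kcal/mol, with the methoxy member the lower.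

The difference, the cyclopropyl member's reaction energy less the methoxy member's, is itself a reaction energy: that of a formal exchange, the cyclopropyl member's reaction run forwards and the methoxy member's run backwards.

From the gas phase to the conductor-like model of acetonitrile, +4.7 kcal/mol is the shift of the methoxy member's reaction energy and +4.6 kcal/mol that of the cyclopropyl member's; the difference was +11.1 kcal/mol and becomes +11.0 kcal/mol: a change of 0.1 kcal/mol.

For 545 pairs from 374 reactions of the class, a reaction energy shifts by 4.2 kcal/mol in the median, a difference by 0.8 kcal/mol (sizes only); eight in ten differences change by 1.5 kcal/mol at most; for the 468 pairs that can be ranked in the gas phase, the ranking in the conductor-like model of acetonitrile is the same in 444, reversed in none and too close to call in 24; this pair was itself counted.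

In the case of one more pair from this class, the difference in the conductor-like model of acetonitrile can be put equal to the one in the gas phase, a rule that is off by 1.5 kcal/mol or less eight times out of ten; the ranking is kept in 444 of 468 ranked pairs; one reaction energy alone shifts by 4.2 kcal/mol in the median, at least double the 0.8 kcal/mol of a difference; the 1.5 kcal/mol reflects how the differences scatter, not how accurate the continuum model is.

Held against that rule, this pair's difference changes by 0.1 kcal/mol, within the rule's 1.5 kcal/mol; the methoxy member stays the lower member, in the gas phase and in the conductor-like model of acetonitrile.

How often such an estimate holds was counted on some computed cases of the class; for further cases it may hold less often.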